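The bonds at issue in `O=C1C[CH:8]=[CH:9][NH:3]1>>O=C1C[CH2:8][C-:9]=[NH+:3]1` are quickly named. C8-H9 forms and C9-H9 breaks, which carries the hydrogen H9 from C9 to the neighbouring carbon C8. In the drawn structures C8-C9 drops to a single bond, and C9-N3 rises to a double bond. The reactant `O=C1C[CH:8]=[CH:9][NH:3]1` is a neutral lactam with a ring of five atoms, its nitrogen N3 bonded to the alkene carbon C9. The product `O=C1C[CH2:8][C-:9]=[NH+:3]1` keeps that ring but is drawn with a negative formal charge on C9, now bare of hydrogen, and a positive one on N3.

At the saddle point, H9, C8 and C9 make up a ring of three reacting atoms, while the C9-N3 bond lies outside that ring. The structures tell this much and nothing about the cost of the step. As to conventions, the level is B3LYP-D3(BJ)/def2-SVP in the gas phase and the energies are given in electronic energy, unless something else is named; a barrier is counted from the minimum at the reactant end of the path. The saddle point and the minima on both sides were optimised at that level only, and each of the other levels enters as a single point on those geometries.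

What remains open in this case is a matter of numbers. How far does the barrier of this hydrogen shift depend on the level at which the energy is evaluated? Which way does each change of level move it, and by how much?

The shifts are taken before the barriers, level by level. For the first of the two single-point levels, in electronic energy in the gas phase, the change from B3LYP-D3(BJ)/def2-SVP to M06-2X/def2-TZVP//B3LYP-D3(BJ)/def2-SVP moves the barrier, counted from the minimum at the reactant end of the path, by 1.0 kcal/mol, which counts as about the same. For the second, in electronic energy in the gas phase, the change from B3LYP-D3(BJ)/def2-SVP to ωB97M-V/def2-TZVP//B3LYP-D3(BJ)/def2-SVP lowers the barrier, counted from the minimum at the reactant end of the path, by 2.6 kcal/mol.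

These statements concern these levels and this one saddle point, and nothing further is claimed. As for the barriers themselves, on the geometries optimised at B3LYP-D3(BJ)/def2-SVP, the saddle point's and those of the minima on both sides, the barrier in electronic energy above the minimum at the reactant end of the path in the gas phase comes to 62.2 kcal/mol at B3LYP-D3(BJ)/def2-SVP, 61.2 kcal/mol at M06-2X/def2-TZVP and 59.6 kcal/mol at ωB97M-V/def2-TZVP.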